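I look at `[H]/N=[C:8](\[C:5](N)=[CH:2]/C)[CH3:7]>>[H]/N=[C:8]1/[C:5](N)([CH3:7])[CH:2]1C` and retell the forecaster's first thought. The forecaster pictured a methyl group that would shift while a ring would close in one and the same step.

Let me fix the structures myself. In the reactant `[H]/N=[C:8](\[C:5](N)=[CH:2]/C)[CH3:7]`, the methyl carbon C7 is bonded to the imine carbon C8. C8 is bonded to C5, which bears the amino group. C5 is double-bonded to C2, and C2 bears a methyl group. In the product `[H]/N=[C:8]1/[C:5](N)([CH3:7])[CH:2]1C`, C7 is bonded to C5. C8, C5 and C2 make a three-membered ring, with the imine double bond outside the ring. I list the changes. C7-C8 breaks. C7-C5 forms. C8-C2 forms. C5-C2 drops to a single bond. The reacting atoms C7, C8, C5 and C2 form a ring of four atoms at the transition state.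

Now the forecaster's reasoning. The forecaster reasoned that the methyl carbon would have to bridge its old and its new partner at the transition state. It thought that an alkyl group should tolerate such bridging poorly. It reasoned that the three skeleton carbons would have to bend toward ring closure as well. The forecaster argued that the product should have given up the conjugation of imine and enamine. It thought that the amino group could help only a little. The forecaster concluded that the barrier should lie above that of ordinary pericyclic steps. The forecaster assumed that ring closure would need to be present before the methyl shift was done, so it expected a late transition state. For the bridging methyl it expected two long partial bonds of nearly equal length, and it expected the forming one to be the slightly shorter since the transition state should be late.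

I turn to the calculation, geometry before energy. The saddle point shows 1.98 Å for C7-C5 and 2.44 Å for C8-C2 and 2.03 Å for C7-C8 at the transition state. I need a convention for the electronic side: the bond orders are of Wiberg's kind, in the IAO basis and the charges are IAO charges, at B3LYP-D3(BJ)/def2-SVP on the data set's geometries. On the methyl carbon's two bonds: C7-C8 has made 56% of its change in bond order at the transition state, and C7-C5 has made 40% of its change in bond order. On the ring-closing bond: C8-C2 has made 28% of its change in bond order. The calculation also gives a C5-C2 bond order of 1.31. Over the set, the three forming and breaking bonds have made 41% of their change in bond order on average.

Now I need energies. I state the convention: energies are given in electronic energy at B3LYP-D3/TZVP in the gas phase, unless something else is named, and a barrier is counted from the reactant as the data set optimised it on its own. The saddle point and the energies, at B3LYP-D3/TZVP, come from the RGD1 data set, which assigned the saddle point to this reaction with a trained classifier and reports no path followed from it at a DFT level; ours, on the data set's geometries, are the bond orders and charges, at B3LYP-D3(BJ)/def2-SVP. The calculation gives a 99.1 kcal/mol barrier in electronic energy at B3LYP-D3/TZVP in the gas phase (above the reactant as the data set optimised it on its own). For the two sides it gives a reaction energy of 25.6 kcal/mol in electronic energy at B3LYP-D3/TZVP in the gas phase (between the molecules of the two sides, each as the data set optimised it on its own). For the way back it gives a reverse barrier of 73.5 kcal/mol in electronic energy at B3LYP-D3/TZVP in the gas phase (above the product as the data set optimised it on its own).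

I go through the items one by one. On the barrier: the blind forecast of 68.0 kcal/mol for the barrier in electronic energy at B3LYP-D3/TZVP in the gas phase (above the reactant as the data set optimised it on its own) lies 31.1 kcal/mol under the calculated value. On the position of the saddle point: the blind forecast that the transition state would be late does not hold: this is a central transition state. On the forming bond of the methyl carbon: the blind forecast of 1.95 Å for C7-C5 at the transition state is 0.03 Å shorter than the calculated value and counts as a hit. On the breaking bond of the methyl carbon: the forecast of 2.05 Å for C7-C8 is 0.02 Å longer than the calculated value and counts as a hit.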